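`c1ccc([N+:7](=[CH2:1])[O-:4])cc1.NC(=O)[CH:3]=[CH2:5]`

Two new bonds have to be made here: C1-C3 forms and O4-C5 forms. Nothing is cut outright. C1-N7, drawn double in `c1ccc([N+:7](=[CH2:1])[O-:4])cc1`, drops to a single bond, and C3-C5, the double bond of `NC(=O)[CH:3]=[CH2:5]`, drops to a single bond as well. C1 is the methylene carbon on N7, O4 is the oxygen with the formal negative charge, and N7 carries the phenyl group and the formal positive charge. On the other molecule C3 holds the amide group and C5 is the free methylene end. Joining C1 to C3 and O4 to C5 closes a five-membered ring, C1, N7, O4, C5, C3, giving `NC(=O)[C@H:3]1[CH2:1][N:7](c2ccccc2)[O:4][CH2:5]1` with the amide group on the ring carbon next to C1. The saddle point located for this step is the exo one, with the amide carbonyl group s-trans to the C3-C5 double bond.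

Note to self on conventions: the level is B3LYP-D3(BJ)/def2-SVP in the gas phase and the energies are given in electronic energy, unless something else is named; a barrier is counted from the separated molecules.

How high is the climb on the geometry's own level? The optimised structures lead to a barrier of 1.3 kcal/mol in electronic energy above the separated molecules at B3LYP-D3(BJ)/def2-SVP in the gas phase. And what does ring closure return? For that the same structures yield a reaction energy of -36.9 kcal/mol in electronic energy between the separate, relaxed molecules of the two sides at B3LYP-D3(BJ)/def2-SVP in the gas phase.

What do the other two levels make of the same step? The structures stay as they were optimised. Start with the level whose name stands closest to the first. There the result is a barrier of 8.9 kcal/mol in electronic energy above the separated molecules at B3LYP/6-31G(d)//B3LYP-D3(BJ)/def2-SVP in the gas phase. As a shift, going from B3LYP-D3(BJ)/def2-SVP to B3LYP/6-31G(d)//B3LYP-D3(BJ)/def2-SVP, in electronic energy in the gas phase, raises the barrier, counted from the separated molecules, by 7.6 kcal/mol. The product side comes with a reaction energy of -30.6 kcal/mol in electronic energy between the separate, relaxed molecules of the two sides at B3LYP/6-31G(d)//B3LYP-D3(BJ)/def2-SVP in the gas phase.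

Now the remaining level. The calculation there comes to a barrier of 5.2 kcal/mol in electronic energy above the separated molecules at M06-2X/6-311+G(d,p)//B3LYP-D3(BJ)/def2-SVP in the gas phase, and beside it stands a reaction energy of -40.1 kcal/mol in electronic energy between the separate, relaxed molecules of the two sides at M06-2X/6-311+G(d,p)//B3LYP-D3(BJ)/def2-SVP in the gas phase. Written against the starting level, going from B3LYP-D3(BJ)/def2-SVP to M06-2X/6-311+G(d,p)//B3LYP-D3(BJ)/def2-SVP, in electronic energy in the gas phase, raises the barrier, counted from the separated molecules, by 3.9 kcal/mol.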